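Let us put the step on the board: `CN(C)C(=O)[CH:2]=[N+:9]=[N-:5].CCO[C:6]#[CH:4]>>CCO[C:6]1=[CH:4][N:5]=[N:9][C@@H:2]1C(=O)N(C)C`.

The forecaster reasoned at once that the amide on the left and the ethoxy group on the right should work as a push-pull pair. The step drawn here, read from left to right, is a 1,3-dipolar cycloaddition of a diazo compound to an alkyne. Partner A is `CN(C)C(=O)[CH:2]=[N+:9]=[N-:5]`, which bears C2, N5 and N9, and partner B is `[CH:4]#[C:6]OCC`, which bears C4 and C6.

Before we go on with that thought, let us read the drawing together. C2 carries a hydrogen and the dimethylamide group, and it is doubly bonded to N9. N9 in turn is doubly bonded to the terminal N5. In partner B, C6 carries the ethoxy oxygen and is triply bonded to C4, the terminal carbon. C2-C6 and N5-C4 are the two bonds that form, and they close a ring of five atoms. C2-N9 drops to a single bond. C6-C4 is drawn triple on the left and double on the right.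

Now back to the forecaster. The forecaster reasoned that the dimethylamide group should make partner A an electron-poor dipole. The ethoxy group should make partner B electron-rich. The forecaster assumed that the empty orbital of partner A would carry the main bonding interaction, and that this orbital would be concentrated on N5. The filled orbital of partner B should lean toward C4, with the larger coefficient expected there. The strongest early contact should then be N5 with C4, so that bond should be the tighter of the two at the transition state. C2-C6 should trail well behind and stay the looser contact, and the forecaster pictured some zwitterionic character in such a structure. For the barrier, the forecaster argued that a donor on one partner and an acceptor on the other should keep the intrinsic climb in check. The forecaster assumed that the complex of the two partners would already absorb part of the entropic cost of coming together. Finally the forecaster concluded that the transition state would be central.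

Now we turn to the calculation, and we let geometry come up on the board ahead of any energy. The path runs in one stage. We start with the contact at C2. The optimised transition state has C2-C6 measuring 2.20 Å at the transition state. The forecast of 2.55 Å for C2-C6 turned out 0.35 Å too long. Now we move across the ring to the contact at N5, where the calculation has N5-C4 measuring 2.31 Å. On this bond, the forecast of 2.05 Å for N5-C4 turned out 0.26 Å too short. The closed ring has C2-C6 measuring 1.50 Å at the product end of the path and N5-C4 measuring 1.42 Å.

How far have the bonds travelled by the saddle point? We fix our terms for that question: the charges are IAO charges and the bond orders are of Wiberg's kind, in the IAO basis, at B3LYP-D3(BJ)/def2-SVP. The two forming bonds carry a bond order of 0.31 for C2-C6 at the transition state and a bond order of 0.27 for N5-C4. The bonds that the partners bring with them carry a bond order of 1.25 for C2-N9, a bond order of 2.45 for C6-C4 and a bond order of 2.34 for N9-N5. Counted as change, C2-C6 has made 31% of its change in bond order, and N5-C4 has made 24% of its change in bond order. On average the two forming bonds stand at 28% of their change in bond order. The blind forecast that the transition state would be central does not hold: the transition state is early.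

Next we follow the charge from one molecule to the other. Partner A has given up 0.10 e of charge at the transition state, and partner B has taken up 0.10 e of charge at the transition state.

Now the energies, and we agree on one convention for them: unless the sentence names something else, read every energy as free energy (low modes after Grimme, 1 atm) at M06-2X/def2-TZVP on geometries from B3LYP-D3(BJ)/def2-SVP in the gas phase and every barrier as measured from the complex of the two partners. We take the frontier orbitals to begin with. The gap from the HOMO of partner A to the LUMO of partner B at B3LYP-D3(BJ)/def2-SVP, 7.8 eV, is larger than the gap from the HOMO of partner B to the LUMO of partner A at B3LYP-D3(BJ)/def2-SVP, 4.8 eV. Across the whole step the calculation has a reaction energy that comes to -37.0 kcal/mol between the minima at the two ends of the path, in free energy (low modes after Grimme, 1 atm) at M06-2X/def2-TZVP//B3LYP-D3(BJ)/def2-SVP in the gas phase. Next we take the two partners apart at the transition state. The 19.2 kcal/mol of electronic energy to distort partner A, the 12.1 kcal/mol of electronic energy to distort partner B and the electronic interaction energy of -18.1 kcal/mol between them add up to the barrier of 13.2 kcal/mol in electronic energy above the separated molecules at B3LYP-D3(BJ)/def2-SVP in the gas phase. The climb itself comes out as a 28.3 kcal/mol barrier above the complex of the two partners, in free energy (low modes after Grimme, 1 atm) at M06-2X/def2-TZVP//B3LYP-D3(BJ)/def2-SVP in the gas phase. The blind forecast of 21.0 kcal/mol for the barrier in free energy (low modes after Grimme, 1 atm) above the complex of the two partners at M06-2X/def2-TZVP//B3LYP-D3(BJ)/def2-SVP in the gas phase turned out 7.3 kcal/mol too low.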